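`[CH2:4]=[N+:3]=[N-:2].O=[N+]([O-])c1cccc([C:1]#[CH:8])c1>>O=[N+]([O-])c1cccc([C:1]2=[CH:8][N:2]=[N:3][CH2:4]2)c1`

`[CH2:4]=[N+:3]=[N-:2].c1coc([C:1]#[CH:8])n1>>c1coc([C:1]2=[CH:8][N:2]=[N:3][CH2:4]2)n1`

Read from left to right, both reactions drawn here are of one class: each is a 1,3-dipolar cycloaddition of a diazo compound to an alkyne.

The single change between the two structures is the group on C1: a 3-nitrophenyl group in the 3-nitrophenyl member, an oxazol-2-yl group in the oxazol-2-yl member. In the 3-nitrophenyl member this group is a benzene ring with a nitro group meta to the ring carbon bonded to C1. In the oxazol-2-yl member it is a five-membered ring of three carbons, one oxygen and one nitrogen, bonded to C1 through the ring carbon between oxygen and nitrogen. Each group stands directly on C1, an atom that gains a bond in the reaction. The other reactant in both members is diazomethane, with the methylene carbon C4 joined to the central nitrogen N3 and N3 joined to the terminal nitrogen N2; N3 carries a formal positive charge and N2 a formal negative one. The alkyne holds C1 and the terminal carbon C8, which bears one hydrogen. In both members two bonds form, C4-C1 and N2-C8, and none breaks. C4-N3 drops to a single bond, and the triple bond C1-C8 is a double bond in the product. Each product is a neutral five-membered ring of C1, C8, N2, N3 and C4, with a double bond between N2 and N3.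

The two barriers have one kind of zero: the separated molecules; two barriers that lie 1.0 kcal/mol or less apart count as too close to call; the numbers compared are electronic energies in the gas phase; one set of geometries, from B3LYP-D3(BJ)/def2-SVP, serves both levels.

For the 3-nitrophenyl member the barrier at B3LYP-D3(BJ)/def2-SVP is 13.7 kcal/mol, for the oxazol-2-yl member it is 8.0 kcal/mol; the oxazol-2-yl member's is the lower by 5.7 kcal/mol.

At B3LYP-D3(BJ)/def2-TZVP the barrier is 15.8 kcal/mol for the 3-nitrophenyl member and 10.3 kcal/mol for the oxazol-2-yl member; the gap is 5.5 kcal/mol, and the lower barrier is the oxazol-2-yl member's.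

From B3LYP-D3(BJ)/def2-SVP to B3LYP-D3(BJ)/def2-TZVP the 3-nitrophenyl member's barrier moves by +2.1 kcal/mol and the oxazol-2-yl member's by +2.3 kcal/mol; with its sign, as the oxazol-2-yl member's barrier less the 3-nitrophenyl member's, the gap reads -5.7 kcal/mol and then -5.5 kcal/mol: a move of 0.2 kcal/mol.

Over 327 counted pairs, made of 313 reactions of this class, by size, the median move is 2.4 kcal/mol for a barrier and 0.4 kcal/mol for a gap, and eight gaps of ten move by 1.0 kcal/mol or less; among the 226 pairs with a called gap at B3LYP-D3(BJ)/def2-SVP the order is the same at B3LYP-D3(BJ)/def2-TZVP for 201, the other way round for 1 and too close to call for 24; this pair is among those counted.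

When a further pair of the class is taken up, carry the gap over from B3LYP-D3(BJ)/def2-SVP to B3LYP-D3(BJ)/def2-TZVP unchanged and allow 1.0 kcal/mol, which covers eight cases of ten; a single barrier is another matter: its median move, 2.4 kcal/mol, is at least twice the gap's, 0.4 kcal/mol; the 1.0 kcal/mol comes from the spread of the gaps' moves and holds nothing of the error of either level.

With 0.2 kcal/mol, the move of this pair's gap lies within the 1.0 kcal/mol that eight of ten keep; the oxazol-2-yl member has the lower barrier at B3LYP-D3(BJ)/def2-SVP and at B3LYP-D3(BJ)/def2-TZVP alike: the order holds.

How often such an estimate holds was counted on some computed cases of the class; for further cases it may hold less often.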